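`COC(=O)[C:5]1=[C:6](C)[CH2:1][S:2](=O)(=O)[CH2:9]1>>COC(=O)[C:5]([C:6](C)=[CH2:1])=[CH2:9].O=[S:2]=O`

`COC(=O)O[C:5]1=[C:6](C)[CH2:1][S:2](=O)(=O)[CH2:9]1>>COC(=O)O[C:5]([C:6](C)=[CH2:1])=[CH2:9].O=[S:2]=O`

As drawn, from left to right, either reaction is a cheletropic loss of sulfur dioxide from a 3-sulfolene to a diene.

One thing separates the two structures: the group on C5. In the methoxycarbonyl member the carbonyl carbon of that group is bonded straight to C5; in the methoxycarbonyloxy member an oxygen stands between C5 and the carbonyl carbon. Everything else is drawn alike. Each reactant is a five-membered ring of four carbons and one sulfur, and the sulfur carries two doubly bonded oxygens. Going round the ring: S2, C1, C6, C5, C9, back to S2. C5 and C6 share the ring's double bond, C6 carries a methyl group, and C1 and C9 are the methylene carbons on sulfur. The bond changes are the same in both reactions. C1-S2 and C9-S2 break, and no new connection between atoms forms. C6-C5 drops to a single bond, C1-C6 rises to a double bond, and C5-C9 rises to a double bond. The changed group sits next to a reacting atom: C5 keeps its three neighbours, and its ring neighbour C9 loses its bond to S2. Each reaction gives sulfur dioxide, with S2 keeping both oxygens, and an open-chain diene with the methyl group on C6 and the varied group on C5.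

No structure is optimised anew in the solvent model: the geometries are the gas-phase ones; at 1.0 kcal/mol or less a gap counts as too close to call; both members' barriers are counted from the reactant at its lowest located minimum; electronic energy and the level B3LYP-D3(BJ)/def2-SVP hold for every barrier here.

The methoxycarbonyl member's barrier stands at 22.4 kcal/mol and the methoxycarbonyloxy member's at 21.3 kcal/mol in the gas phase: the two lie 1.1 kcal/mol apart, and the methoxycarbonyloxy member has the lower barrier.

The barriers in a conductor-like polarizable continuum model of toluene are 23.6 kcal/mol for the methoxycarbonyl member and 21.8 kcal/mol for the methoxycarbonyloxy member; between the two lies a gap of 1.8 kcal/mol, the methoxycarbonyloxy member being the lower.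

The methoxycarbonyl member's barrier moves by +1.2 kcal/mol from the gas phase to the conductor-like model of toluene, the methoxycarbonyloxy member's by +0.5 kcal/mol; the gap, the methoxycarbonyloxy member's barrier less the methoxycarbonyl member's, goes from -1.1 kcal/mol to -1.8 kcal/mol: a move of 0.7 kcal/mol.

With 397 pairs of 293 reactions of this class counted, a gap moves by 0.4 kcal/mol in the median where a barrier moves by 0.6 kcal/mol (sizes alone), and by 0.8 kcal/mol or less in eight pairs of ten; among the 225 pairs with a called gap in the gas phase the order is the same in the conductor-like model of toluene for 197, the other way round for none and too close to call for 28; the count holds this pair too.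

As for a further pair of this class, the gap in the gas phase carries over to the conductor-like model of toluene as it is, within 0.8 kcal/mol in eight cases of ten; the barriers themselves move somewhat further: 0.6 kcal/mol in the median against 0.4 kcal/mol, less than twice as far; none of these numbers says how accurate the continuum model is.

The gap of this pair moves by 0.7 kcal/mol, which lies within the 0.8 kcal/mol of eight in ten; the pair's order holds: the methoxycarbonyloxy member has the lower barrier in the gas phase and in the conductor-like model of toluene.

How often such an estimate holds was counted on some computed cases of the class; for further cases it may hold less often.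

With the geometries unchanged, a better level, ωB97M-V/def2-TZVP, gives gas-phase barriers of 36.1 kcal/mol for the methoxycarbonyl member and 35.5 kcal/mol for the methoxycarbonyloxy member.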